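Reaction as drawn: `c1(OC[CH:7]=[CH2:5])[c:8]c(-c2ccccc2)ccc1N1CCN(CCN(CCC)[C@@H]2Cc3sc(N)nc3CC2)CC1>>C1CN(CCN([C@@H]2Cc3c(CC2)nc(N)s3)CCC)CCN1c1ccc(-c2ccccc2)[c:8]2[CH2:5][CH:7]COc21`. C8 is the radical carbon of the aromatic ring. One neighbour of C8 bears the phenyl group, and the other bears the oxygen that links the allyl group. From that oxygen the chain runs through a methylene group to C7, and C7 is double-bonded to the terminal methylene carbon C5. C5 carries two hydrogens and nothing else. Now the bonds. C5-C8 forms and closes a new ring through the oxygen and C7. C5-C7 turns into a single bond, and the product has its unpaired electron on C7. No bond breaks as drawn. In kind, the step is an attack of an aryl radical on an allyl group that closes a six-membered ring.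

What to ask next: how far apart are C5 and C8 at the saddle, and how much has the double bond stretched there? The computation finds C5-C8 at 2.29 Å at the saddle, with C5-C7 of length 1.35 Å at the transition state. The reference for the double bond is C5-C7 at 1.32 Å at the reactant end. The other side of the step has C5-C8 of length 1.51 Å at the product end of the path and C5-C7 at 1.49 Å at the product end.

How high does the barrier lie, and where does the step finish? For the energies, gas-phase electronic energy is meant, counted from the minimum at the start of the path. Energies and structures come from OrbMol v2, which is a neural network potential. This step has a 6.7 kcal/mol barrier. The balance of the step is a -35.2 kcal/mol reaction energy from one end of the path to the other. The barrier comes from a single starting conformer. The potential mimics ωB97M-V in def2-TZVPD.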